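Groups first, as drawn in `C=[C:6]([N:1]=[C:7](N)N)[NH:2]C>>C=[C:6]=[N:1][C:7](N)(N)[NH:2]C`: a methylene end sits on C6 through a double bond, and C7 carries two amino groups. The steps classed with this one are steps that start from one molecule, taken from a public data set and computed anew; they share one pattern of bonds with it: a carbon-nitrogen bond forms, a carbon-nitrogen bond breaks, a carbon-nitrogen single bond becomes a double bond and a carbon-nitrogen double bond becomes a single bond. Of a structure only the changing bonds, and which of them have an atom in common, decide on membership; 10 non-hydrogen atoms is the largest member's size. The reactant is a guanidine whose N1 bears a vinyl carbon, C6, and that carbon also holds N2, an amine nitrogen with a methyl group and one hydrogen. N1 stands between C6 and C7, singly bonded to C6 and doubly bonded to C7, and it has no hydrogen. C6 and C7 have no bond to each other, and the path from N2 to C7 runs through C6 and N1. The methylamino nitrogen N2 starts on C6 and ends on C7: the N2-C7 bond forms and the N2-C6 bond breaks. C7-N1 drops to a single bond and C6-N1 rises to a double bond. At the saddle point the reacting atoms N2, C6, N1 and C7 form a ring of four atoms. New in the product is a cumulated chain of methylene carbon, C6 and N1, with double bonds on both sides of C6, and C7 now bears four nitrogens: N1, N2 and the two amino groups. The geometries come from B3LYP-D3(BJ)/def2-SVP; the barriers, electronic energies in the gas phase, count from the minimum at the reactant end of the path. This step's barrier reads 60.4 kcal/mol at B3LYP/def2-SVP and 59.7 kcal/mol at B3LYP-D3(BJ)/def2-SVP, a move by -0.7 kcal/mol. Over 116 steps of the class, computed alike, that change has a median of -0.7 kcal/mol; its middle eight tenths run from -2.3 kcal/mol to 0.0 kcal/mol: this step lies inside that span. Here the allowance outweighs the class's median move, -0.7 kcal/mol; what carries over to a next step computed alike is the barrier at B3LYP/def2-SVP plus the class's median, with an allowance of 1.6 kcal/mol, as an estimate of the barrier at B3LYP-D3(BJ)/def2-SVP: the sum lay that near in eight of ten or more of the steps counted. This step's own barriers, 60.4 kcal/mol at B3LYP/def2-SVP and 59.7 kcal/mol at B3LYP-D3(BJ)/def2-SVP, differ by 0.7 kcal/mol; the class's median added gives a sum of 59.7 kcal/mol, 0.0 kcal/mol away: within the allowance. The 116 steps counted include this step.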